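Structures first: `C[C@@:7]1(c2ccncc2)[CH2:6][CH:1]=[N:8]1>>C/[C:7](c1ccncc1)=[N:8]\[CH:1]=[CH2:6]` and `C[C@@:7]1(c2ccoc2)[CH2:6][CH:1]=[N:8]1>>C/[C:7](c1ccoc1)=[N:8]\[CH:1]=[CH2:6]`. The two reactions shown share their class: either one, taken from left to right as drawn, is a four-electron ring opening of a 1-azetine.

Notes for later: the reacting skeleton is the same in both the 4-pyridyl member and the 3-furyl member. The left-hand side is a four-membered ring of C1, C6, C7 and N8, with a double bond between C1 and N8, a methylene carbon at C6, and a methyl group plus the varied group on C7. The right-hand side is an open chain running C6, C1, N8, C7. Bond changes, told once for both: C6-C7 breaks, and that is the one drawn bond lost. C1-C6 rises to a double bond, N8-C7 rises to a double bond, and C1-N8 drops to a single bond. The right-hand side has no new link between atoms that were unbonded on the left.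

The one change between members is the group on C7. The 4-pyridyl member has a pyridine ring, bonded through the carbon opposite its ring nitrogen. The 3-furyl member has a furan ring, bonded through a carbon with one ring carbon between it and the ring oxygen. On both sides of each reaction this group sits directly on C7, an atom whose bonds change. On the left C7 is bonded to C6 and N8; on the right, to N8 alone.

Lower means more negative or less positive, and a lower member is named only where the two differ by more than 1.0 kcal/mol; both reaction energies are defined alike: the difference between the reactant and the product, each at its lowest located minimum, with the left-hand side subtracted; the level B3LYP-D3(BJ)/def2-SVP and the gas phase are common to the four reaction energies; the same structures, optimised at B3LYP-D3(BJ)/def2-SVP, are used for both kinds of energy, and the harmonic frequencies come from that level; free energy is meant at 298.15 K, with each molecule as an ideal gas at 1 atm. For the reaction energy in electronic energy the calculation returns -11.7 kcal/mol for the 4-pyridyl member and -13.6 kcal/mol for the 3-furyl member: the 3-furyl member is lower in reaction energy by 1.9 kcal/mol. Taken in free energy, the reaction energy is -13.5 kcal/mol in the 4-pyridyl member's case and -15.5 kcal/mol in the 3-furyl member's: the 3-furyl member is lower in reaction energy by 2.0 kcal/mol. The 3-furyl member's reaction energy less the 4-pyridyl member's equals the energy of an exchange on paper, in which the 3-furyl member's reaction runs forwards and the 4-pyridyl member's backwards. The step from electronic energy to free energy changes the reaction energy of the 4-pyridyl member by -1.8 kcal/mol and that of the 3-furyl member by -1.9 kcal/mol: the difference goes from -1.9 kcal/mol to -2.0 kcal/mol, a change of 0.1 kcal/mol. For 313 counted pairs from 264 reactions of the class, a pair's difference changes by a median of 0.4 kcal/mol, against 1.5 kcal/mol for a reaction energy alone, both as sizes; in eight pairs out of ten the change is 1.0 kcal/mol or less; of 232 pairs with a lower member in electronic energy, that member is still the lower in free energy in 198, the other one in none, and the call is too close in 34; this pair was itself counted for the class. On a further pair from this class, take the difference in free energy to be its value in electronic energy: within 1.0 kcal/mol of that value eight times out of ten; the lower member stays the lower in 198 of 232 pairs that can be ranked; a difference changes by 0.4 kcal/mol in the median, a reaction energy on its own shifts by 1.5 kcal/mol: at least twice as much; whether the harmonic treatment is right in itself, these counts do not say. In this pair the difference changes by 0.1 kcal/mol, within the rule's 1.0 kcal/mol; the ranking is the same both times: the 3-furyl member lies lower in electronic energy and in free energy.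

How often such an estimate holds was counted on some computed cases of the class; for further cases it may hold less often.

With the geometries unchanged, a better level, ωB97M-V/def2-TZVP, gives electronic reaction energies of -4.7 kcal/mol for the 4-pyridyl member and -6.6 kcal/mol for the 3-furyl member.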